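`COC(=O)[c:8]1c(=O)o[cH:7][cH:3][cH:2]1.C1CC1[CH:4]=[CH2:5]`

Study note, groups at the reacting atoms: C8 carries the methyl ester group and has the lactone carbonyl carbon as its neighbour, C7 carries the ring oxygen, C4 carries a cyclopropyl group, and C5 is a methylene end, all in `COC(=O)[c:8]1c(=O)o[cH:7][cH:3][cH:2]1.C1CC1[CH:4]=[CH2:5]>>COC(=O)[C@@:8]12C(=O)O[C@@H:7]([CH:3]=[CH:2]1)[C@H:4](C1CC1)[CH2:5]2`. As drawn, from left to right, this step is a Diels-Alder reaction of a 2-pyrone with an alkene. The left-hand molecule, `COC(=O)[c:8]1[cH:2][cH:3][cH:7]oc1=O`, is an unsaturated lactone with six ring atoms. Its ring runs from C8 through the carbonyl carbon, the ring oxygen, C7, C3 and C2 back to C8, and C7, C3 and C2 each hold one hydrogen. Drawn with localised bonds, it has double bonds at C8-C2 and C3-C7, with a single bond at C2-C3. The other molecule, `[CH2:5]=[CH:4]C1CC1`, is a cyclopropane ring with a two-carbon alkene attached: C4 holds one hydrogen and the ring, C5 holds two hydrogens, and C5-C4 is the double bond. On the right stands one molecule, `COC(=O)[C@:8]12[CH:2]=[CH:3][C@H:7](OC1=O)[C@H:4](C1CC1)[CH2:5]2`. Its new bonds are C8-C5 and C7-C4. C8-C2 drops to a single bond, C3-C7 drops to a single bond, and C5-C4 drops to a single bond. C2-C3 rises to a double bond. Three bridges join C8 and C7 in the product: the lactone unit, the C2-C3 unit and the C4-C5 unit. C8 now has four carbon neighbours: the ester carbon, the lactone carbonyl carbon, C2 and C5. C7 keeps its hydrogen and the ring oxygen and gains C4 as a neighbour. The geometries come from B3LYP-D3(BJ)/def2-SVP and stay the same at both levels; a reaction energy is the difference between the separate, relaxed molecules of the two sides; all energies are electronic energies in the gas phase. From B3LYP-D3(BJ)/def2-SVP to ωB97M-V/def2-TZVP this step's reaction energy goes from -25.8 kcal/mol to -31.8 kcal/mol, a shift of -6.0 kcal/mol. For this class (317 counted steps), shifts run from -6.4 kcal/mol to -4.2 kcal/mol in eight cases of ten, with a median of -5.2 kcal/mol; this step is among those counted and lies inside that span. With a further step of this class in hand, the estimate of the reaction energy at ωB97M-V/def2-TZVP is the value at B3LYP-D3(BJ)/def2-SVP less 5.2 kcal/mol, give or take 1.2 kcal/mol, as far as that span reaches from the median; the margin is on the shift between the two levels alone, not on how accurate either level is. For this step the rule yields -25.8 kcal/mol less 5.2 kcal/mol, that is -31.0 kcal/mol; the calculation at ωB97M-V/def2-TZVP has -31.8 kcal/mol; the difference, 0.8 kcal/mol, is inside the margin.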